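Which bonds must be made and broken in `C[O:1][C@H:8](N)[C:4](C)(C)[OH:5]>>C[O:1][C:4](C)(C)[C@H:8](N)[OH:5]`, named by atom labels, and how far is the barrier of that exchange corrected? The class of this step gathers steps that start from one molecule, drawn from two public data sets and recomputed at one level, in each of which, as here, two carbon-oxygen bonds form and two carbon-oxygen bonds break. In the steps of one class the same bonds change and the same ones share an atom; the members have at most 9 non-hydrogen atoms. C4-O1 forms and C8-O5 forms, while C8-O1 breaks and C4-O5 breaks. The reactant `C[O:1][C@H:8](N)[C:4](C)(C)[OH:5]` is a neutral open chain built on the bond between C4 and C8. C8, a drawn stereocentre, bears the methoxy oxygen O1, an amino group and one hydrogen, and it carries two heteroatoms. C4 bears two methyl groups and the hydroxyl oxygen O5, and it carries no hydrogen. O1 has a methyl group as its other partner, and O5 has a hydrogen. At the saddle point C4, O1, C8 and O5 form a ring of four atoms. In the product `C[O:1][C:4](C)(C)[C@H:8](N)[OH:5]`, C4-O1 is the new bond at C4, which now bears the methoxy oxygen O1 beside its two methyl groups; C8-O5 is the new bond at C8, which now bears the hydroxyl oxygen O5 beside its amino group and hydrogen. One level throughout, B3LYP-D3(BJ)/def2-SVP, gas phase, geometries and harmonic frequencies included; in this class one molecule passes through the saddle point; each barrier is taken from the minimum at the reactant end of the path. No vibration is ever at rest; what all of them keep at absolute zero is the zero-point energy, and its change enters the barrier. This step's barrier is 79.9 kcal/mol in electronic energy and 75.7 kcal/mol with zero-point energy: a correction of -4.2 kcal/mol. 127 steps counted for the class: a median correction of -3.4 kcal/mol, four in five between -4.2 kcal/mol and -2.8 kcal/mol; this step's correction lies at the lower end of that range. With 3.4 kcal/mol taken off, the electronic barrier met the barrier with zero-point energy within 0.8 kcal/mol in at least four of five counted steps; the same serves for a further step of the class. For this step the median correction gives 76.5 kcal/mol, the computed barrier 75.7 kcal/mol: a gap of 0.8 kcal/mol, inside the margin.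

How often such an estimate holds was counted on some computed cases of the class; for further cases it may hold less often.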